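We draw the step on the board: `Cl[C:2]([CH:9]=[C:10]=[O:5])=[O:3].FC(F)(F)[C:4]#[CH:6]>>FC(F)(F)[c:4]1[o:3][c:2](Cl)[cH:9][c:10](=[O:5])[cH:6]1`. The forecaster thought at once that O3, C2, C9 and C10 would act as one four-atom unit, and it reasoned that the triple bond C4-C6 would be the two-atom partner. The step drawn here, read from left to right, is a [4+2] cycloaddition of an alpha-oxoketene with an alkyne to a 4H-pyran-4-one. Partner A is `[O:5]=[C:10]=[CH:9][C:2](=[O:3])Cl`, which bears C2, O3, O5, C9 and C10, and partner B is `[CH:6]#[C:4]C(F)(F)F`, which bears C4 and C6.

Let us read the drawing with care. C2 carries the chlorine and a double bond to O3, and C9 links C2 to C10. C10 holds a double bond to C9 and another to O5. The trifluoromethyl group stands on C4, and C6 carries a hydrogen. The two new bonds are O3-C4 and C10-C6. The product ring has six atoms. In it O5 stands as a carbonyl oxygen on C10.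

The forecaster reasoned that C10 would be a strongly electrophilic carbon, so C10-C6 should be short at the transition state. O3 was thought to be a poor nucleophile toward an alkyne carbon, and O3-C4 should stay long. The forecaster judged that the trifluoromethyl group on C4 would make the alkyne a weaker donor, and that the stiff alkyne would be reluctant to bend. Both features should raise the barrier somewhat. The forecaster pictured a well-formed carbon-carbon bond averaged against a barely begun oxygen-carbon bond. With the alkyne only partly bent, that average should put the transition state at a central point of the path.

Now we turn to the calculation. The path has a single stage, and the saddle point carries a single imaginary frequency of 454i cm-1. What follows is electronic energy at ωB97M-V/def2-TZVP on geometries from B3LYP-D3(BJ)/def2-SVP in the gas phase wherever nothing else is named, with each barrier counted from the separated molecules. We start with a barrier in electronic energy above the separated molecules at B3LYP-D3(BJ)/def2-SVP in the gas phase that comes to 18.9 kcal/mol. The climb that concerns us comes out as a barrier in electronic energy above the separated molecules at ωB97M-V/def2-TZVP//B3LYP-D3(BJ)/def2-SVP in the gas phase that comes to 26.4 kcal/mol. The blind forecast of 27.0 kcal/mol for the barrier in electronic energy above the separated molecules at ωB97M-V/def2-TZVP//B3LYP-D3(BJ)/def2-SVP in the gas phase lies 0.6 kcal/mol over the calculated value and counts as a hit. Over the whole step we meet a reaction energy in electronic energy between the separate, relaxed molecules of the two sides at ωB97M-V/def2-TZVP//B3LYP-D3(BJ)/def2-SVP in the gas phase that comes to -48.4 kcal/mol.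

Now the geometry at the saddle point. The optimised structure has an O3-C4 distance of 2.13 Å at the transition state. The forecast of 2.55 Å for O3-C4 is 0.42 Å longer than the calculated value. The carbon-carbon contact sits at a C10-C6 distance of 2.09 Å. The forecast of 2.05 Å for C10-C6 is 0.04 Å shorter than the calculated value and counts as a hit. The two ring bonds finish with an O3-C4 distance of 1.36 Å at the product end of the path and a C10-C6 distance of 1.48 Å.

On the cost of reshaping the two molecules, the electronic distortion energy of partner A at B3LYP-D3(BJ)/def2-SVP in the gas phase, 16.2 kcal/mol, is larger than that of partner B, 12.2 kcal/mol. Against that stands an electronic interaction energy of -9.4 kcal/mol between the two distorted partners at the transition state at B3LYP-D3(BJ)/def2-SVP in the gas phase.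

Where does the saddle point stand on the path? Charges are IAO charges and bond orders are Wiberg bond orders in the IAO basis, at B3LYP-D3(BJ)/def2-SVP. At the saddle point we count O3-C4 with a bond order of 0.20 at the transition state and C10-C6 with a bond order of 0.32. O3-C4 has covered 19% of the way to its product bond order, and C10-C6 has covered 31% of the way to its product bond order. On average the two forming bonds stand at 25% of their change in bond order. The blind forecast that the transition state would be central does not hold: this is an early transition state.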